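`CC(=O)[CH:9]=[N+:2]=[N-:8].O=S(=O)(c1ccc(Cl)cc1)[C:1]#[N:6]`

Let's start with the ring of five reacting atoms at the saddle point: C9, N2, N8, N6 and C1. Those atoms belong to this reaction, which we write across the top of the board: `CC(=O)[CH:9]=[N+:2]=[N-:8].O=S(=O)(c1ccc(Cl)cc1)[C:1]#[N:6]>>CC(=O)[C@@H:9]1[N:2]=[N:8][N:6]=[C:1]1S(=O)(=O)c1ccc(Cl)cc1`. The step drawn here, read from left to right, is a 1,3-dipolar cycloaddition of a diazo compound to a nitrile. Now we read the drawing atom by atom. C9 carries the carbonyl group and one hydrogen, and N2 stands between C9 and the end nitrogen N8. On the other partner, C1 carries the sulfonyl group and is triply bonded to N6. Two bonds form, C9-C1 and N8-N6. C9-N2 drops to a single bond, and C1-N6 is a triple bond on the left and a double bond on the right. The saddle point itself is s-cis: the carbonyl group on C9 has its oxygen on the same side of its bond to C9 as the double bond C9-N2.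

The saddle point and the minima on both sides were optimised at B3LYP-D3(BJ)/def2-SVP, and every other level is a single point on those geometries. So we have two questions for the board. How high is the barrier at each level, and what does each level give for the reaction energy? The level is B3LYP-D3(BJ)/def2-SVP in the gas phase and the energies are given in electronic energy, unless something else is named; a barrier is counted from the separated molecules. We begin in the geometry's own column, where the calculation gives a barrier in electronic energy above the separated molecules at B3LYP-D3(BJ)/def2-SVP in the gas phase that comes to 5.7 kcal/mol. Beneath it we write a reaction energy of -13.3 kcal/mol in electronic energy between the separate, relaxed molecules of the two sides at B3LYP-D3(BJ)/def2-SVP in the gas phase.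

What do we write in the next column? The entry for the saddle point is a barrier in electronic energy above the separated molecules at M06-2X/def2-TZVP//B3LYP-D3(BJ)/def2-SVP in the gas phase that comes to 14.7 kcal/mol. Set against B3LYP-D3(BJ)/def2-SVP, M06-2X/def2-TZVP//B3LYP-D3(BJ)/def2-SVP raises the barrier, counted from the separated molecules, by 9.0 kcal/mol, both in electronic energy in the gas phase. Beneath that entry goes a reaction energy of -8.4 kcal/mol in electronic energy between the separate, relaxed molecules of the two sides at M06-2X/def2-TZVP//B3LYP-D3(BJ)/def2-SVP in the gas phase.

That leaves the last column. Here the saddle point stands at a barrier in electronic energy above the separated molecules at ωB97X-D/6-311+G(d,p)//B3LYP-D3(BJ)/def2-SVP in the gas phase that comes to 11.1 kcal/mol. Set against B3LYP-D3(BJ)/def2-SVP, ωB97X-D/6-311+G(d,p)//B3LYP-D3(BJ)/def2-SVP raises the barrier, counted from the separated molecules, by 5.4 kcal/mol, both in electronic energy in the gas phase. We close the column with a reaction energy of -14.7 kcal/mol in electronic energy between the separate, relaxed molecules of the two sides at ωB97X-D/6-311+G(d,p)//B3LYP-D3(BJ)/def2-SVP in the gas phase.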